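I start with what is drawn. The reactant is `N[C:1](=O)[CH2:8][CH:3]=[O:6]`. C1 is a carbonyl carbon that bears an amino group. C8 is a methylene carbon, bonded to C1 on one side and to C3 on the other. C3 is an aldehyde carbon, double-bonded to O6. The product is `N[C:1](=O)[O:6][CH:3]=[CH2:8]`. There C1 still carries its amino group and its own carbonyl oxygen, but its third neighbour is now O6.

I list the changes. C1-O6 forms. C1-C8 breaks. C8-C3 rises to a double bond. C3-O6 drops to a single bond. The whole carbamoyl group moves from carbon to oxygen in a single step. The reacting atoms are C1, C8, C3 and O6. At the saddle point they form a ring of four atoms.

Now I need energies, and I fix the convention: what follows is electronic energy at B3LYP-D3(BJ)/def2-SVP in the gas phase wherever nothing else is named, with each barrier counted from the minimum at the reactant end of the path. The saddle point and the minima on both sides were optimised at that level. How high is the climb there? The calculation gives a barrier of 66.9 kcal/mol in electronic energy above the minimum at the reactant end of the path at B3LYP-D3(BJ)/def2-SVP in the gas phase. Where does the product end lie? It gives a reaction energy of 7.5 kcal/mol in electronic energy between the minima at the two ends of the path at B3LYP-D3(BJ)/def2-SVP in the gas phase.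

Next question. How does the number move when the level changes on those geometries? I take the same functional stripped of its dispersion term. The single points give a barrier of 67.2 kcal/mol in electronic energy above the minimum at the reactant end of the path at B3LYP/def2-SVP//B3LYP-D3(BJ)/def2-SVP in the gas phase. As for the shift, going from B3LYP-D3(BJ)/def2-SVP to B3LYP/def2-SVP//B3LYP-D3(BJ)/def2-SVP, in electronic energy in the gas phase, moves the barrier, counted from the minimum at the reactant end of the path, by 0.4 kcal/mol, which counts as about the same. For the two ends, this level gives a reaction energy of 6.9 kcal/mol in electronic energy between the minima at the two ends of the path at B3LYP/def2-SVP//B3LYP-D3(BJ)/def2-SVP in the gas phase.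

Then the other functional, with the other basis set. What does it make of the same step? Here the single points give a barrier of 68.5 kcal/mol in electronic energy above the minimum at the reactant end of the path at ωB97M-V/def2-TZVP//B3LYP-D3(BJ)/def2-SVP in the gas phase. For the two ends, they give a reaction energy of 7.7 kcal/mol in electronic energy between the minima at the two ends of the path at ωB97M-V/def2-TZVP//B3LYP-D3(BJ)/def2-SVP in the gas phase. As for the shift in the climb, going from B3LYP-D3(BJ)/def2-SVP to ωB97M-V/def2-TZVP//B3LYP-D3(BJ)/def2-SVP, in electronic energy in the gas phase, raises the barrier, counted from the minimum at the reactant end of the path, by 1.7 kcal/mol.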